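Begin with the ring of five atoms in which the bonds change, and read it off the drawing: `COC(=O)C[N+:4](=[CH2:6])[O-:7].Clc1cccc([C:8]#[N:5])c1>>COC(=O)C[N:4]1[CH2:6][N:5]=[C:8](c2cccc(Cl)c2)[O:7]1`. As drawn, from left to right, this step is a 1,3-dipolar cycloaddition of a nitrone to a cyano group. Partner A is `[CH2:6]=[N+:4]([O-:7])CC(=O)OC`, which bears N4, C6 and O7, and partner B is `[N:5]#[C:8]c1cccc(Cl)c1`, which bears N5 and C8. Walk round the ring in the product and you meet N4, C6, N5, C8 and O7, and O7 closes back onto N4. What has to happen to get there? Two bonds form, C6-N5 and O7-C8. C6-N4 drops to a single bond, and N5-C8 drops to a double bond. Now look at what sits on those atoms. C6 is a methylene end. C8 carries the benzene ring with its chlorine. N4 carries a methylene with the ester group on it, and in partner A this nitrogen holds a formal positive charge while O7 holds a formal negative one.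

So you have questions to settle. Do the two new bonds form in one stretch, or does one of them come first? Which partner gives electrons to the other? What does it cost to bend each partner into shape? How high is the pass, and where does the step end?

Go to the transition state. By bond order is meant the Wiberg bond order in the IAO basis, by charge the IAO charge, at B3LYP-D3(BJ)/def2-SVP. The saddle point has 2.05 Å for C6-N5 and 1.94 Å for O7-C8 at the transition state. Compare the finished ring, with C6-N5 measuring 1.46 Å at the product end of the path and O7-C8 measuring 1.37 Å. Which new bond has come further? The bond order of C6-N5 at the transition state, 0.38, and that of O7-C8, 0.39, are about the same, and C6-N5 and O7-C8 are about equally far along at the transition state. Along the path C6-N5 and O7-C8 change together, and the path runs in one stage. How far along the path are we? The two forming bonds have made 37% of their change in bond order on average at the transition state, and this is an early transition state. What of the bonds already there? The same structure has a C6-N4 bond order of 1.41 at the transition state, an N5-C8 bond order of 2.39 and an N4-O7 bond order of 1.14.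

Now the flow of electrons. Partner A has given up 0.08 e of charge at the transition state, and partner B has taken up 0.08 e of charge at the transition state. Take the two ends of the new C6-N5 bond. C6 carries a charge of -0.23 e on C6 at the reactant end of the path and then a charge of -0.10 e on C6 at the transition state. N5 carries a charge of -0.25 e on N5 at the reactant end of the path and then a charge of -0.32 e on N5 at the transition state.

Time for energies. The setting, unless another is named: free energy (low modes after Grimme, 1 atm), ωB97M-V/def2-TZVP//B3LYP-D3(BJ)/def2-SVP, the gas phase, with a barrier measured from the complex of the two partners. The orbitals come first: the gap from the HOMO of partner A to the LUMO of partner B at B3LYP-D3(BJ)/def2-SVP, 4.2 eV, is smaller than the gap from the HOMO of partner B to the LUMO of partner A at B3LYP-D3(BJ)/def2-SVP, 6.7 eV. How high is the pass? The calculation gives a barrier of 19.4 kcal/mol above the complex of the two partners, in free energy (low modes after Grimme, 1 atm) at ωB97M-V/def2-TZVP//B3LYP-D3(BJ)/def2-SVP in the gas phase. And the cost of bending? The electronic distortion energy of partner A at B3LYP-D3(BJ)/def2-SVP in the gas phase, 19.2 kcal/mol, is larger than that of partner B, 10.8 kcal/mol. The 19.2 kcal/mol of electronic energy to distort partner A, the 10.8 kcal/mol of electronic energy to distort partner B and the electronic interaction energy of -25.3 kcal/mol between them add up to the barrier of 4.7 kcal/mol in electronic energy above the separated molecules at B3LYP-D3(BJ)/def2-SVP in the gas phase. Where does the step end? The path closes with a -20.7 kcal/mol reaction energy between the minima at the two ends of the path, in free energy (low modes after Grimme, 1 atm) at ωB97M-V/def2-TZVP//B3LYP-D3(BJ)/def2-SVP in the gas phase.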